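`[CH2:1]=[O+:3][O-:9].O=C1CCC[CH:5]=[C:7]1Cl>>O=C1CCC[C@@H:5]2[O:9][O:3][CH2:1][C@:7]12Cl`

`[CH2:1]=[O+:3][O-:9].C[C:7]1=[CH:5]CCCC1=O>>C[C@@:7]12C(=O)CCC[C@@H:5]1[O:9][O:3][CH2:1]2`

The two reactions shown share their class: either one, taken from left to right as drawn, is a 1,3-dipolar cycloaddition of a carbonyl oxide to an alkene.

One group separates the two reactions: the chloro member carries a chlorine atom on C7 where the methyl member carries a methyl group. On the left-hand side of each reaction stand two molecules. One is the carbonyl oxide, with its methylene carbon C1 double-bonded to O3, which bears a formal positive charge, and with O9, which bears a formal negative charge. The other is a six-membered ring ketone with a double bond between C5 and C7 in the ring, and C7 is attached to the carbonyl carbon. The right-hand side of each reaction is one neutral bicyclic molecule: a five-membered ring with two neighbouring oxygen atoms, fused to the six-membered ring. C1-C7 and O9-C5 are new bonds in both members. C1-O3 drops to a single bond, C7-C5 drops to a single bond, and the formal charges on O3 and O9 are gone. The changed group sits on C7, an atom whose bonds change, on both sides. On the left-hand side C7 is a doubly bonded ring carbon; on the right-hand side it is a ring-fusion carbon that also holds C1.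

Right-hand side less left-hand side, taken between the separate, relaxed molecules of the two sides: that is either member's reaction energy; the structures of reactants and products were optimised once, at B3LYP-D3(BJ)/def2-SVP, and both levels use them; lower means more negative or less positive, and a lower member is named only where the two differ by more than 1.0 kcal/mol; neither the kind of energy nor the medium changes: each number is an electronic reaction energy in the gas phase.

The reaction energies at M06-2X/def2-TZVP are -67.2 kcal/mol (the chloro member) and -65.9 kcal/mol (the methyl member), so that the chloro member lies 1.3 kcal/mol lower.

Taken at ωB97M-V/def2-TZVP, the reaction energy is -68.0 kcal/mol in the chloro member's case and -66.5 kcal/mol in the methyl member's; the two differ by 1.5 kcal/mol, with the chloro member the lower.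

The difference, the methyl member's reaction energy less the chloro member's, is itself a reaction energy: that of a formal exchange, the methyl member's reaction run forwards and the chloro member's run backwards.

Between M06-2X/def2-TZVP and ωB97M-V/def2-TZVP the shifts in reaction energy are -0.8 kcal/mol for the chloro member, -0.6 kcal/mol for the methyl member; the difference reads +1.3 kcal/mol at M06-2X/def2-TZVP and +1.5 kcal/mol at ωB97M-V/def2-TZVP and so changes by 0.2 kcal/mol.

Within the class (196 counted pairs from 175 reactions), a reaction energy shifts by 0.3 kcal/mol in the median, a difference by 0.3 kcal/mol (sizes only); eight in ten differences change by 0.5 kcal/mol at most; a lower member is named at M06-2X/def2-TZVP in 128 pairs; at ωB97M-V/def2-TZVP that member stays lower in 121, gives way in none, and the call is too close in 7; the pairs counted for the class include this pair.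

Given a further pair from this class, the difference at ωB97M-V/def2-TZVP can be put equal to the one at M06-2X/def2-TZVP, a rule that is off by 0.5 kcal/mol or less eight times out of ten; of the 128 ranked pairs the ranking survives in 121; in this class one reaction energy alone shifts no more than a difference changes: 0.3 kcal/mol against 0.3 kcal/mol in the median; what is measured is the change of level, not the error of either level.

Carried over unchanged, this pair's difference would be off by 0.2 kcal/mol, within the 0.5 kcal/mol allowed; the chloro member stays the lower member, at M06-2X/def2-TZVP and at ωB97M-V/def2-TZVP.

How often such an estimate holds was counted on some computed cases of the class; for further cases it may hold less often.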